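I start with the drawing. The cyano member is `C[Si](C)(C)O[C:6](=[CH2:7])[O:2][CH2:9]/[CH:5]=[CH:8]/C#N>>C[Si](C)(C)O[C:6]([CH2:7][C@H:8](C#N)[CH:5]=[CH2:9])=[O:2]`. The trifluoromethyl member is `C[Si](C)(C)O[C:6](=[CH2:7])[O:2][CH2:9]/[CH:5]=[CH:8]/C(F)(F)F>>C[Si](C)(C)O[C:6]([CH2:7][C@H:8](C(F)(F)F)[CH:5]=[CH2:9])=[O:2]`. I read the atoms one by one. C7 is a terminal methylene, double-bonded to C6. C6 also carries O2 and a silyloxy group. O2 is joined to the methylene C9. C9 is joined to C5, and C5 is double-bonded to C8. The one change sits on C8: a cyano group in one member, a trifluoromethyl group in the other. Nothing else differs. C7-C8 forms. O2-C9 breaks. C8 is an atom of the new bond, which puts the changed group directly on a reacting atom. The drawing also tells me that C6-O2 rises to a double bond. C9-C5 rises to a double bond as well. C7-C6 drops to a single bond, and C5-C8 drops to a single bond. The reacting atoms form a ring of six atoms at the transition state, a boat.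

The forecaster reasoned that both groups would make C8 more electrophilic, a mistaken premise for the cyano group, which makes the far carbon, C5, the electrophilic end of that alkene. From that premise it reasoned that charge would flow from C7 toward C8 in the transition state. The forecaster expected the cyano group to delocalize that charge through conjugation, and it expected the trifluoromethyl group to withdraw through its single bonds alone. The forecaster thought that the linear cyano group would tolerate the boat, while it expected the trifluoromethyl group to suffer repulsion there. The forecaster concluded that the cyano member would have the lower barrier, and that the gap would be moderate.

Here the level is ωB97M-V/def2-TZVP//B3LYP-D3(BJ)/def2-SVP in the gas phase, energies are told in electronic energy and a barrier is measured from the reactant at its lowest located minimum, save where something else is named. As to the order of the two members, the blind forecast that the cyano member would have the lower barrier does not hold: the barrier in electronic energy above the reactant at its lowest located minimum at ωB97M-V/def2-TZVP//B3LYP-D3(BJ)/def2-SVP in the gas phase for the cyano member, 29.5 kcal/mol, is higher than that for the trifluoromethyl member, 27.8 kcal/mol. The blind forecast of 3.0 kcal/mol for the gap by which the cyano member would lie below the other, both barriers taken in electronic energy above the reactant at its lowest located minimum at ωB97M-V/def2-TZVP//B3LYP-D3(BJ)/def2-SVP in the gas phase, came out 4.7 kcal/mol too large. Going from one member to the other, the barrier in electronic energy above the reactant at its lowest located minimum at ωB97M-V/def2-TZVP//B3LYP-D3(BJ)/def2-SVP in the gas phase of the cyano member lies 1.7 kcal/mol above that of the trifluoromethyl member.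

Now I look inside each transition state. The charges are IAO charges and the bond orders are of Wiberg's kind, in the IAO basis, at B3LYP-D3(BJ)/def2-SVP. I take the bond at C8 now, the one that touches the change. C7-C8 at the transition state of the trifluoromethyl member, 2.48 Å, is shorter than that bond at the transition state of the cyano member, 2.53 Å. Then I turn to the breaking bond. O2-C9 at the transition state of the trifluoromethyl member, 1.85 Å, is shorter than that bond at the transition state of the cyano member, 1.89 Å. How do the two bonds stand within each member? At the transition state of the cyano member, C7-C8 is less advanced than O2-C9. For the other member, O2-C9 is further along than C7-C8 at the transition state of the trifluoromethyl member. Where on the path do these saddle points sit? The transition state is early in both members. I check the reacting atoms for charge. The two members are about the same in the charge on C7, the charge on O2, the charge on C9 and the charge on C8, all at the transition state. Where does the step end? The reaction energy in electronic energy between the reactant and the product, each at its lowest located minimum at ωB97M-V/def2-TZVP//B3LYP-D3(BJ)/def2-SVP in the gas phase for the cyano member, -31.6 kcal/mol, is higher than that for the trifluoromethyl member, -35.3 kcal/mol. I check the barriers once more, with the energies of the geometry's own method: the barrier in electronic energy above the reactant at its lowest located minimum at B3LYP-D3(BJ)/def2-SVP in the gas phase for the trifluoromethyl member, 23.9 kcal/mol, and that for the cyano member, 23.4 kcal/mol, are about the same.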